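On seeing the two molecules, the forecaster thought of a four-centre exchange. It pictured a methoxy group handed from one carbon to another while a nitrogen takes its place. The structures as drawn say what must happen. Partner A is `CO[C:2](=N)[O:9]C`, which bears C2 and O9, and partner B is `C[C:8]#[N:1]`, which bears N1 and C8. The whole step is `CO[C:2](=N)[O:9]C.C[C:8]#[N:1]>>[H]/N=[C:2](OC)\[N:1]=[C:8](\C)[O:9]C`. The bond C2-N1 forms, the bond C8-O9 forms, and the bond C2-O9 breaks. No proton moves and no atom carries a formal charge on either side. The reacting atoms close a ring of four atoms at the transition state.

How high should the climb be? The forecaster reasoned that a ring of this size would be an awkward frame for two partial bonds beside a breaking one. It thought that the nitrile would be a weak nucleophile at nitrogen and a weak electrophile at carbon. The forecaster argued that the carbon between two oxygens and an imino nitrogen would be reluctant to accept another neighbour. It judged that a methoxy group without a proton would leave poorly. A high barrier was expected from all of this.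

Where on the path should the saddle point lie? The forecaster assumed that the bonds made would roughly pay for the bonds given up. It concluded that the transition state should be central.

And what of the two new bonds? The forecaster pictured negative charge gathering on O9 while N1 engages C2. It inferred that the transfer of oxygen to C8 would answer to that charge. The contact between C2 and N1 was expected to be the shorter and the more developed of the two.

Now to the optimised saddle point, beginning with its geometry. The nitrogen's approach to the imidate carbon appears as C2-N1 measuring 1.95 Å at the transition state. On this distance, the forecast of 1.85 Å for C2-N1 came out 0.10 Å too short, which counts as a hit. At the end of the path the same bond settles as C2-N1 measuring 1.40 Å at the product end of the path.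

The oxygen's new contact comes next. In the same structure the calculation finds C8-O9 measuring 1.70 Å at the transition state. The forecast of 2.05 Å for C8-O9 came out 0.35 Å too long. The bond that is given up, which starts as C2-O9 measuring 1.34 Å at the reactant end of the path, is stretched to C2-O9 measuring 1.73 Å at the transition state.

What does the motion across the saddle look like? The structure has a single imaginary frequency of 691i cm-1. Within that mode, C8-O9 makes up 42% of the stretching of the three forming and breaking bonds in the imaginary mode, and C2-N1 makes up 35% of the stretching of the three forming and breaking bonds in the imaginary mode.

How far has each bond come? A word on the measures is needed here: charges are IAO charges and bond orders are Wiberg bond orders in the IAO basis, at B3LYP-D3(BJ)/def2-SVP. By these measures, C2-N1 stands at 35% of its change in bond order at the transition state, and C8-O9 stands at 48% of its change in bond order. The guess that C2-N1 would be the shorter and the more developed of the two new bonds does not hold. For the departing oxygen, C2-O9 stands at 54% of its change in bond order. The nitrile's own multiple bond is found as C8-N1 with a bond order of 2.27. Over the set, on average the three forming and breaking bonds stand at 46% of their change in bond order. The same analysis yields a synchronicity of 0.89 at the transition state, and along the path the bonds change in one stage. As to the place of the saddle point on the path, the blind forecast that the transition state would be central holds: the saddle point is central.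

Does charge pass between the two molecules? The computed shift is this: partner A has given up 0.05 e of charge at the transition state. The frontier orbitals can be set beside it: the gap from the HOMO of partner A to the LUMO of partner B at B3LYP-D3(BJ)/def2-SVP, 7.7 eV, is smaller than the gap from the HOMO of partner B to the LUMO of partner A at B3LYP-D3(BJ)/def2-SVP, 10.6 eV.

What remains is the height of the climb. The convention comes before any energy: unless something else is named, an energy here is an electronic energy at M06-2X/def2-TZVP on geometries from B3LYP-D3(BJ)/def2-SVP in the gas phase, and a barrier is counted from the separated molecules. Splitting the climb into its parts, the analysis assigns 50.7 kcal/mol of electronic energy to distort partner A into its transition-state shape at B3LYP-D3(BJ)/def2-SVP in the gas phase. The nitrile needs 12.2 kcal/mol of electronic energy to distort partner B into its transition-state shape at B3LYP-D3(BJ)/def2-SVP in the gas phase. Between the two bent molecules there is an electronic interaction energy of -0.5 kcal/mol between the two distorted partners at the transition state at B3LYP-D3(BJ)/def2-SVP in the gas phase. On the geometry's own footing this step has a barrier in electronic energy above the separated molecules at B3LYP-D3(BJ)/def2-SVP in the gas phase that comes to 62.3 kcal/mol. The refined energy yields a barrier in electronic energy above the separated molecules at M06-2X/def2-TZVP//B3LYP-D3(BJ)/def2-SVP in the gas phase that comes to 70.1 kcal/mol. Against that figure, the blind forecast of 42.0 kcal/mol for the barrier in electronic energy above the separated molecules at M06-2X/def2-TZVP//B3LYP-D3(BJ)/def2-SVP in the gas phase came out 28.1 kcal/mol too low.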